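Take the step `C[C:5]([CH3:6])=[C:4](C)[C:8](C1CC1)=[O:7]>>C[C:5](=[CH2:6])/[C:4](C)=[C:8](/C1CC1)[OH:7]`. What has to be known before any height can be named? The forecaster thought of one hydrogen moving inside one molecule, from the methyl carbon C6 to the carbonyl oxygen O7.

As drawn, from left to right, this step is a [1,5] sigmatropic shift of hydrogen from a methyl group, cis to the carbonyl group, to the oxygen of an enone or enal, giving a dienol.

The drawn structures say which bonds must change. H6 leaves C6 and forms a new bond to O7. C6-C5 rises to a double bond, C5-C4 drops to a single bond, C4-C8 rises to a double bond and C8-O7 drops to a single bond. C8 carries a cyclopropyl group on both sides of the arrow, and C4 and C5 each keep a methyl group.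

What would such a move cost? The forecaster judged it to be demanding. It reasoned that the hydrogen would have to bridge a carbon and an oxygen standing far apart. It argued that the methyl group would have to twist its hydrogen into the plane of the enone. The cyclopropyl group on C8 and the methyls on C4 and C5 were thought to offer no electronic help to the hydrogen in transit. The forecaster inferred a figure for the barrier from these demands.

And what would the saddle point look like? The forecaster reasoned that the reactant would keep a strong carbonyl group and that the conjugation of the diene would fail to make up for its loss, so the step should run uphill. An uphill step should have a transition state resembling the product, so the forecaster expected a late one with H6 closer to O7 than to C6. The forecaster argued that a carbon-hydrogen bond would start out longer than an oxygen-hydrogen bond, so H6-C6 should stand stretched beyond H6-O7 at the saddle point.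

Now for the calculation, and any height needs a stated footing: unless the sentence names something else, read every energy as electronic energy at PBE0-D3(BJ)/def2-TZVP on geometries from B3LYP-D3(BJ)/def2-SVP in the gas phase and every barrier as measured from the reactant at its lowest located minimum. What is the energy balance of the step? The calculation reports a reaction energy of 11.0 kcal/mol in electronic energy between the reactant and the product, each at its lowest located minimum at PBE0-D3(BJ)/def2-TZVP//B3LYP-D3(BJ)/def2-SVP in the gas phase.

How high is the pass itself? The computed profile has a 25.8 kcal/mol barrier in electronic energy above the reactant at its lowest located minimum at PBE0-D3(BJ)/def2-TZVP//B3LYP-D3(BJ)/def2-SVP in the gas phase. The blind forecast of 38.0 kcal/mol for the barrier in electronic energy above the reactant at its lowest located minimum at PBE0-D3(BJ)/def2-TZVP//B3LYP-D3(BJ)/def2-SVP in the gas phase proved 12.2 kcal/mol too high.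

Is there anything on the way besides that pass? The path has a single stage, and the optimised structure at its top has a single imaginary frequency of 1728i cm-1. Which bond carries that motion? Of the stretching of the two forming and breaking bonds in the imaginary mode, H6-O7 makes up 54%.

Where does H6 stand at the top? The carbon end of the transfer starts with H6-C6 measuring 1.10 Å at the reactant end of the path. The optimised structure then has H6-C6 measuring 1.39 Å at the transition state. The forecast of 1.40 Å for H6-C6 proved 0.01 Å too long, which counts as a hit.

The oxygen end needs the same check, and there the saddle point has H6-O7 measuring 1.23 Å. The forecast of 1.25 Å for H6-O7 proved 0.02 Å too long, which counts as a hit. The new bond settles with H6-O7 measuring 0.97 Å at the product end of the path.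

Lengths want a second measure beside them: the bond orders are of Wiberg's kind, in the IAO basis and the charges are IAO charges, at B3LYP-D3(BJ)/def2-SVP. What happens to the charges on the way up? For the travelling hydrogen the calculation shows a charge of 0.16 e on H6 at the reactant end of the path and a charge of 0.27 e on H6 at the transition state. The methyl carbon shows a charge of -0.39 e on C6 at the reactant end of the path and a charge of -0.47 e on C6 at the transition state. The carbonyl oxygen shows a charge of -0.45 e on O7 at the reactant end of the path and a charge of -0.46 e on O7 at the transition state.

How far has each bond gone by the saddle point? The calculation finds H6-C6 with a bond order of 0.43 and H6-O7 with a bond order of 0.43. And the bonds of the chain between C6 and O7? Around C5 the structure has C6-C5 with a bond order of 1.36 and C5-C4 with a bond order of 1.36. Around C8 it has C4-C8 with a bond order of 1.34 and C8-O7 with a bond order of 1.37.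

What share of the whole change do the orders at H6 come to? H6-C6 has covered 57% of the way to its product bond order, and H6-O7 has covered 52% of the way to its product bond order. At the transition state, H6-C6 and H6-O7 are about equally far along, with a synchronicity of 0.96 at the transition state. The two forming and breaking bonds have made 55% of their change in bond order on average at the transition state. The blind forecast that the transition state would be late does not hold: the saddle point is central.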